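Which bonds change in the step `CO[C:9](=[O:2])[N-:5][N+:7]#[C:6]c1cccnc1>>CO[c:9]1[o:2][c:6](-c2cccnc2)[n:7][n:5]1`, how far have they come at the transition state, and how high is the barrier?

C6-O2 is the new bond, and the drawing shows no bond that breaks. No atom leaves: both sides hold the same atoms. O2 is the carbonyl oxygen on C9. C9 also bears the methoxy group and is bonded to N5, which has the formal negative charge. N5 is joined to N7, which has the formal positive charge, and N7 is triply bonded to C6, which bears the pyridine ring. C6-O2 joins the two ends of the chain O2, C9, N5, N7, C6, so a ring closes. The product holds a five-membered ring, with the methoxy group and the pyridine ring as its substituents. C9-O2 is a double bond on the left and a ring bond on the right. C6-N7 is a triple bond on the left and a ring bond on the right. N5-C9 is a single bond on the left and a ring bond on the right.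

The step drawn here, read from left to right, is a ring closure of an N-acyl nitrile imine to a 1,3,4-oxadiazole. The ring closes through the carbonyl oxygen of the alkoxycarbonyl group on nitrogen, not through that group's alkoxy oxygen.

How far has C6-O2 closed at the transition state, and what is the state of the bonds around it? The optimised structure of the transition state has C6-O2 at 2.24 Å at the transition state, to be set beside the closed ring with C6-O2 at 1.38 Å at the product end of the path. Is this structure a saddle point? It has a single imaginary frequency of 236i cm-1.

Charges are IAO charges and bond orders are Wiberg bond orders in the IAO basis, at B3LYP-D3(BJ)/def2-SVP. The saddle point carries C6-O2 with a bond order of 0.23 at the transition state and C9-O2 with a bond order of 1.56. It also carries N5-C9 with a bond order of 1.18 and C6-N7 with a bond order of 2.17. C6-O2 has made 19% of its change in bond order.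

Does the charge shift on the two atoms that meet? The calculation places 0.10 e on C6 at the reactant end of the path and 0.20 e on C6 at the transition state. For the oxygen end it places -0.49 e on O2 at the reactant end of the path and -0.48 e on O2 at the transition state.

Where does the saddle point lie between reactant and product? This is an early transition state, and the path runs in one stage.

How high is the climb, and where does the step end? Unless the sentence names something else, read every energy as electronic energy at M06-2X/def2-TZVP on geometries from B3LYP-D3(BJ)/def2-SVP in the gas phase and every barrier as measured from the minimum at the reactant end of the path. The calculation gives a barrier of 10.6 kcal/mol above the minimum at the reactant end of the path, in electronic energy at M06-2X/def2-TZVP//B3LYP-D3(BJ)/def2-SVP in the gas phase. The step ends with a reaction energy of -30.3 kcal/mol between the minima at the two ends of the path, in electronic energy at M06-2X/def2-TZVP//B3LYP-D3(BJ)/def2-SVP in the gas phase.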